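`C/[CH:8]=[N:9]/[N:4](C)[C:1](=O)O`

A methyl group and a carboxyl group sit on N4 of the reactant `C/[CH:8]=[N:9]/[N:4](C)[C:1](=O)O`, and a single bond joins N4 to its neighbour N9. N9 has two neighbours as drawn, N4 and C8, and a double bond links it to C8, which bears a methyl group and one hydrogen. The step as drawn is `C/[CH:8]=[N:9]/[N:4](C)[C:1](=O)O>>C/[CH:8]=[N+:9](\[C:1](=O)O)[N-:4]C`. The steps of its class are taken from two public data sets and computed anew: those in which the same pattern of bonds between the same elements forms, breaks and changes in order. The reactant is a hydrazone with no ring and no formal charge. N4 carries three groups and no hydrogen: its methyl group, N9 and the carboxyl carbon C1. C1 is doubly bonded to one oxygen and singly bonded to a hydroxyl oxygen, and N4-C1 is its one link to the rest of the molecule. Comparing the two drawings, N4-C1 breaks and C1-N9 forms in the same step, so the carboxyl group passes from one nitrogen to the adjacent nitrogen. The two nitrogens stay bonded to each other, the hydroxyl hydrogen stays on its oxygen, and both oxygens stay on C1. The methyl groups on N4 and C8 keep their places, and between C8 and N9 both structures are drawn with a double bond. New in the product `C/[CH:8]=[N+:9](\[C:1](=O)O)[N-:4]C` is the C1-N9 bond: N9 now bears C1, N4 and C8 and a formal positive charge, and N4, bonded to N9 and its methyl group, bears a formal negative charge. On geometries from B3LYP-D3(BJ)/def2-SVP throughout: electronic energies in the gas phase, with barriers from the minimum at the reactant end of the path. Between M06-2X/def2-TZVP and ωB97M-V/def2-TZVP this step's barrier moves by +0.6 kcal/mol: from 60.6 kcal/mol to 61.2 kcal/mol. Eight of ten of the 59 steps of its class computed alike show a move between -1.8 kcal/mol and +0.6 kcal/mol, with a median of -0.1 kcal/mol: this step lies at the upper edge of that span. A small median move, -0.1 kcal/mol: what counts on a next step of this class computed alike is the allowance, 1.7 kcal/mol around the barrier at M06-2X/def2-TZVP with the median added: it held in eight of ten or more of these steps. On this step itself 60.6 kcal/mol with the median added gives 60.5 kcal/mol, 0.7 kcal/mol from the 61.2 kcal/mol at ωB97M-V/def2-TZVP: within that allowance; without the median added the miss is 0.6 kcal/mol; this step is one of the 59 steps counted.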